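What happens to the bonds, and what stands on each side, in the step `C[Si](C)(C)C[C:2]#[N+:7][N-:8][CH:3]=[C:10](C)[CH3:1]>>C[Si](C)(C)C/[CH:2]=[N:7]/[N:8]=[CH:3]\[C:10](C)=[CH2:1]`? H1-C2 has to be made and H1-C1 has to be broken. As drawn, from left to right, this step is a [1,6] shift of hydrogen from a methyl group, cis to the dipole on the far carbon of the vinyl group, to the nitrile carbon of an N-vinyl nitrile imine, giving an azine. This shift is one of two rival steps of this nitrile imine, and this calculation does not show it to beat the other, ring closure to a 4H-pyrazole. The reactant is an overall neutral molecule with two formal charges: N7 carries the positive charge and N8 the negative one. C2 is triple-bonded to N7, and its one other partner is a methylene group bearing the trimethylsilyl group. N8 is bonded to N7 and to C3, which holds one hydrogen and is double-bonded to C10. C10 bears two methyl groups, and one of them is C1, the carbon that holds H1. The product is an open-chain azine with no formal charges. Its C2 holds the former H1, N7 and the methylene group. N7-C2 is drawn triple in the reactant and double in the product. C3-N8 rises to a double bond. C10-C3 drops to a single bond. C1-C10 rises to a double bond, and C1 becomes a methylene end with two hydrogens. The two levels differ in how the energy is computed, not in the structures: the geometries are those of B3LYP-D3(BJ)/def2-SVP; each reaction energy is taken between the reactant and the product, each at its lowest located minimum; electronic energies in the gas phase are used throughout. This step's reaction energy reads -18.7 kcal/mol at M06-2X/def2-TZVP and -22.1 kcal/mol at ωB97M-V/def2-TZVP; that is a shift of -3.4 kcal/mol. In this class, with 99 steps counted, the shift has its median at -3.7 kcal/mol; -5.1 kcal/mol to -2.9 kcal/mol holds eight of ten; this step, one of those counted, lies inside that span. As to a further step of the class, take 3.7 kcal/mol off its reaction energy at M06-2X/def2-TZVP to estimate the one at ωB97M-V/def2-TZVP, allowing 1.4 kcal/mol, that span's farthest reach from its median; the margin tells how well the one level can stand in for the other in this class, not how accurate either is. Applied to this step, the rule turns -18.7 kcal/mol into -22.4 kcal/mol (less 3.7 kcal/mol), where ωB97M-V/def2-TZVP gives -22.1 kcal/mol; the difference, 0.3 kcal/mol, is inside the margin; the rule aside, 3.4 kcal/mol separates the value at M06-2X/def2-TZVP from the value at ωB97M-V/def2-TZVP.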